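On seeing `c1c([N+]([O-])=O)ccc(-c2nc3c(o2)[n:5]ccc3)c1.[CH3:1][Br:9]>>c1cc([N+](=O)[O-])ccc1-c1nc2c(o1)[n+:5]([CH3:1])ccc2.[Br-:9]`, the forecaster reasoned that two neutral partners would become an ion pair. As drawn, the step is a substitution of halide by a pyridine-type nitrogen. In the substrate, N5 is the nitrogen of the six-membered ring, bonded to the ring carbon that also bears the oxygen of the five-membered ring. In the bromomethane, C1 is a methyl carbon bonded to Br9. In the drawn product, N5 bears the methyl group and a formal positive charge, and bromide stands apart as the anion. N5-C1 forms and C1-Br9 breaks.

What would help the charges apart? The forecaster reasoned that only the attraction between the developing cation and anion would help.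

How good a nucleophile would N5 be? The forecaster judged it a poor one. The neighbouring oxygen was thought to pull electron density from the lone pair of N5. The fused oxazole ring and the nitrophenyl group should lower that density further, and they should leave the resulting cation less stable. The forecaster expected a barrier above what a plain pyridine would need.

What would the transition state look like? The forecaster reasoned that separating the charges would need a long stretch of C1-Br9. It argued that the weak nucleophile and the lack of any outside help would push the transition state late in bond breaking. N5-C1 should be fairly short there, and it should stay longer than in the product.

How high is the climb? The origin of the energies and coordinates is the neural network potential OrbMol v2. Barriers count from the two partners' complex, in gas-phase free energy (1 atm, 298 K, low modes treated after Grimme), unless noted. The computed step shows a barrier that comes to 38.9 kcal/mol. The blind forecast of 28.0 kcal/mol for the barrier came out 10.9 kcal/mol too low. One initial conformer lies behind the barrier.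

Where does the charge go between the two partners? GFN2-xTB yielded both the charges and the Wiberg bond orders. The substrate has given up charge at the transition state, and the bromomethane has taken up charge at the transition state.

What of the breaking bond? The reactant picture has C1-Br9 at 1.94 Å at the reactant end of the path. The saddle point shows C1-Br9 with a bond order of 0.43 at the saddle point, with C1-Br9 of length 2.54 Å at the saddle. The guess of 2.50 Å for C1-Br9 lay 0.04 Å too short.

And the forming bond? The product picture has N5-C1 of length 1.47 Å at the path's end. The saddle point carries N5-C1 with a bond order of 0.48 at the saddle, and the optimised structure there has N5-C1 at 1.86 Å at the transition state. The forecast of 1.98 Å for N5-C1 proved 0.12 Å too long. The potential approximates ωB97M-V/def2-TZVPD.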